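The question is how high the barrier of the step `C1=C(CCCC1)CCNC(=O)CNC(c1c2sccc2c(=O)n(-c2[c:9]([cH:8][c:3](cc2)Br)OC)c1)=O.[CH3:4]>>C1CCC(CCNC(=O)CNC(c2c3c(c(n(C4C=C[C:3]([C@H:8]([CH3:4])[C:9]=4OC)Br)c2)=O)ccs3)=O)=CC1` is and how long C8-C4 is at the saddle point.

At first sight the forecaster thought of an aromatic ring carbon taking up a methyl radical to give a cyclohexadienyl radical. It reasoned that the new bond would form at the cost of the aromatic sextet. The forecaster judged the addition of a methyl radical to plain benzene the natural reference. In the substrate C8 stands between C9, which bears the methoxy group, and C3, which bears the bromine. The forecaster argued that C9 and C3 would both carry spin in the adduct. It reasoned that the oxygen lone pair and the bromine should each delocalize the developing radical. That help should lower the barrier slightly. The two flanking substituents should hinder the incoming methyl radical somewhat, but its perpendicular approach would limit that penalty. The forecaster assumed that the polar effects of the methoxy group and the bromine would largely cancel, since the methyl radical should be nearly neutral in polarity. The forecaster concluded that these influences would nearly offset each other and that the barrier would stay close to the benzene case. It expected an early transition state with a long forming bond.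

In kind, the step is an addition of a small carbon radical to a ring carbon of a six-membered aromatic ring. Counting starts at the separated molecules, with gas-phase electronic energy. A neural network potential named OrbMol v2 yielded both energies and geometries.

For the height of this step, the calculation arrives at a barrier that comes to 6.8 kcal/mol. The blind forecast of 8.5 kcal/mol for the barrier was 1.7 kcal/mol too high. The same step comes with a -18.6 kcal/mol reaction energy between the separate, relaxed molecules of the two sides. The path was followed from a single starting conformer.

Now the geometry around the attacked carbon. One ring bond shows a C8-C3 distance of 1.39 Å at the path's reactant end, C8-C3 measuring 1.41 Å in the transition structure and C8-C3 measuring 1.50 Å at the product end. The other ring bond at that carbon shows C9-C8 at 1.39 Å at the path's start, C9-C8 measuring 1.41 Å in the transition state and C9-C8 measuring 1.50 Å at the product end of the path. The new bond comes out with a C8-C4 distance of 1.55 Å at the product end of the path and C8-C4 measuring 2.19 Å in the transition structure. The forecast of 2.30 Å for C8-C4 proved 0.11 Å too long. The potential stands in for ωB97M-V in def2-TZVPD. To agree with DFT on steps of this kind, the energy of the separated reactants was raised by four tenths of a kcal/mol.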